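`N#C[CH2:4][C:3](=O)[CH:9]=[N+:2]=[N-:1]`

Which bonds change in this step, and what does the calculation make of it?

C3 carries the carbonyl oxygen, C4 on one side of it carries the cyano group, and C9 on its other side carries the diazo group, N2 and N1, as drawn in `N#C[CH2:4][C:3](=O)[CH:9]=[N+:2]=[N-:1]>>N#C[CH2:4][CH:9]=[C:3]=O.[N:2]#[N:1]`. As drawn, from left to right, this step is a Wolff rearrangement. The left side is one molecule, in which C4 is a methylene carbon and C9 has one hydrogen; N2 bears the positive formal charge and N1 the negative one. The right side holds two molecules: a ketene, with C9 doubly bonded to C3 and C3 doubly bonded to its oxygen, and dinitrogen, made of N2 and N1. C4-C9 is the new bond. C4-C3 and C9-N2 are gone. C4 passes from C3 to C9 with its cyano group. C3-C9 rises to a double bond, and N2-N1 rises to a triple bond.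

The energies are electronic, in the gas phase; a reaction energy is the difference between the separate, relaxed molecules of the two sides; one set of geometries, optimised at B3LYP-D3(BJ)/def2-SVP, serves both levels. This step's reaction energy is -20.6 kcal/mol at B3LYP-D3(BJ)/def2-SVP and -25.9 kcal/mol at B3LYP-D3(BJ)/def2-TZVP: a shift of -5.3 kcal/mol. For this class (110 counted steps), the same change of level shifts the reaction energy by -5.9 kcal/mol in the median, by -6.4 kcal/mol to -5.3 kcal/mol in eight of ten; among those counted, this step lies at the upper end of that span. For a further step of this class, take 5.9 kcal/mol off its reaction energy at B3LYP-D3(BJ)/def2-SVP to estimate the one at B3LYP-D3(BJ)/def2-TZVP; the margin is 0.6 kcal/mol, as far as that span reaches from the median; the margin tells how well the one level can stand in for the other in this class, not how accurate either is. This step by the rule: -20.6 kcal/mol less 5.9 kcal/mol comes to -26.5 kcal/mol; the value computed at B3LYP-D3(BJ)/def2-TZVP is -25.9 kcal/mol, 0.6 kcal/mol away, inside the margin.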